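`CC(C)/[CH:6]=[S+:7]/[O-:4].c1cc([C:9]#[CH:3])ccn1>>CC(C)[C@H:6]1[S:7][O:4][CH:3]=[C:9]1c1ccncc1`

`CC(C)/[CH:6]=[S+:7]/[O-:4].C[Si](C)(C)[C:9]#[CH:3]>>CC(C)[C@H:6]1[S:7][O:4][CH:3]=[C:9]1[Si](C)(C)C`

As drawn, from left to right, either reaction is a 1,3-dipolar cycloaddition of a sulfine (a thiocarbonyl oxide) to an alkyne.

What stays the same in the 4-pyridyl member and the trimethylsilyl member is the sulfine: a carbon, C6, carrying one hydrogen and an isopropyl group, double-bonded to a positively charged sulfur, S7, which also holds a negatively charged oxygen, O4. The partner in each case is a terminal alkyne, with a triple bond between C9 and C3 and a hydrogen on C3. The same two bonds form in both reactions: C6-C9 joins the sulfine carbon to the substituted alkyne carbon, and O4-C3 joins the oxygen to the alkyne carbon that bears hydrogen. C6-S7 drops to a single bond, and C9-C3 ends as a double bond. Every atom of both partners ends up in the product. The one group that is changed sits on C9, an atom that gains a bond. In the 4-pyridyl member it is a pyridine ring, attached through the ring carbon across from its nitrogen; in the trimethylsilyl member it is a silicon carrying three methyl groups. Each product is a five-membered ring of C6, S7, O4, C3 and C9, with the isopropyl group on C6 and the changed group on C9.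

Gaps of 1.0 kcal/mol or less are left uncalled; each structure is the one optimised in the gas phase, and the solvent model is laid on it by a single point; a barrier means, for both members, the height above the separated molecules; the barriers are told in electronic energy, all of them at B3LYP-D3(BJ)/def2-SVP. The 4-pyridyl member comes to a barrier of 8.4 kcal/mol in the gas phase, the trimethylsilyl member to one of 9.6 kcal/mol; between the two lies a gap of 1.2 kcal/mol, the 4-pyridyl member being the lower. The 4-pyridyl member's barrier stands at 10.1 kcal/mol and the trimethylsilyl member's at 11.4 kcal/mol in a conductor-like polarizable continuum model of toluene, a gap of 1.3 kcal/mol with the 4-pyridyl member as the lower. Set against the gas phase, the conductor-like model of toluene moves the 4-pyridyl member's barrier by +1.7 kcal/mol and the trimethylsilyl member's by +1.8 kcal/mol; the gap between the two, counted as the trimethylsilyl member's barrier less the 4-pyridyl member's, changes from +1.2 kcal/mol to +1.3 kcal/mol, by 0.1 kcal/mol. Across 562 counted pairs of 457 reactions in this class, a single barrier moves by a median of 1.6 kcal/mol, the gap of a pair by a median of 0.2 kcal/mol, signs left aside; eight of ten gaps keep within 0.5 kcal/mol; of the 276 pairs whose gap is called in the gas phase, the order is kept in the conductor-like model of toluene by 243, turned round by none and too close to call for 33; this pair is one of those counted. When a further pair of the class is taken up, the estimate of the gap in the conductor-like model of toluene is the gap in the gas phase, to within 0.5 kcal/mol in eight cases of ten; a single barrier is another matter: its median move, 1.6 kcal/mol, is at least twice the gap's, 0.2 kcal/mol; what is counted is how the change of medium carries through a pair, not the error of the continuum model. This pair's own move of the gap, 0.1 kcal/mol, lies within the 0.5 kcal/mol of eight in ten; the order of the two holds, with the 4-pyridyl member the lower in the gas phase as in the conductor-like model of toluene.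

How often such an estimate holds was counted on some computed cases of the class; for further cases it may hold less often.

Oxidised sulfur needs a larger basis than def2-SVP. The gas-phase barriers are better taken from ωB97M-V/def2-TZVP, which on the same geometries gives 19.9 kcal/mol for the 4-pyridyl member and 20.6 kcal/mol for the trimethylsilyl member.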